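What has to be known before a number enters? The structures, and the step as drawn is `Br[C:1](=[CH2:5])[CH:2]=[O:3].CC(C)O[CH:6]=[C:9](C)C>>CC(C)O[C@@H:6]1[O:3][CH:2]=[C:1](Br)[CH2:5][C:9]1(C)C`. On one side stands a molecule in which bromine sits on C1; C1 also carries the methylene end C5 and the carbonyl carbon C2, and C2 is double-bonded to O3. On the other side an isopropoxy group sits on C6, and C9, its double-bond partner, carries two methyl groups. Which bonds must change? Two bonds form, C5-C9 and O3-C6. C1-C2 rises to a double bond, while C5-C1, C2-O3 and C9-C6 each drop to a single bond. The drawn product holds a ring of six atoms, with bromine still on C1 and the isopropoxy group still on C6. As drawn, from left to right, this step is a hetero-Diels-Alder reaction of a heterodiene with an alkene.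

At the saddle point the reacting atoms form a ring of six atoms, and the shape is endo, with isopropoxy as the reference group. That saddle point and the minima on both sides were optimised at B3LYP-D3(BJ)/def2-SVP; every other level here is a single point on those structures. Two things are open. How high is the barrier at the level of the geometry? And how far does that number depend on the level chosen for the energy?

For the energies, here the level is B3LYP-D3(BJ)/def2-SVP in the gas phase, energies are told in electronic energy and a barrier is measured from the separated molecules, save where something else is named. The calculation gives a barrier of 5.8 kcal/mol in electronic energy above the separated molecules at B3LYP-D3(BJ)/def2-SVP in the gas phase. Across the whole step comes a -36.7 kcal/mol reaction energy in electronic energy between the separate, relaxed molecules of the two sides at B3LYP-D3(BJ)/def2-SVP in the gas phase.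

Now one change at a time. Which number comes with another basis set alone? Single points with that basis set yield a barrier of 5.7 kcal/mol in electronic energy above the separated molecules at B3LYP-D3(BJ)/6-31G(d)//B3LYP-D3(BJ)/def2-SVP in the gas phase. For the two sides of the step they yield a -36.3 kcal/mol reaction energy in electronic energy between the separate, relaxed molecules of the two sides at B3LYP-D3(BJ)/6-31G(d)//B3LYP-D3(BJ)/def2-SVP in the gas phase. From B3LYP-D3(BJ)/def2-SVP to B3LYP-D3(BJ)/6-31G(d)//B3LYP-D3(BJ)/def2-SVP the barrier, counted from the separated molecules, moves by 0.1 kcal/mol: the two values count as about the same; both barriers are in electronic energy in the gas phase.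

The other change remains to be asked about: what does another functional give on the basis set of the geometry? Single points there come to a barrier of 3.9 kcal/mol in electronic energy above the separated molecules at PBE0-D3(BJ)/def2-SVP//B3LYP-D3(BJ)/def2-SVP in the gas phase. Between the two sides stands a -45.4 kcal/mol reaction energy in electronic energy between the separate, relaxed molecules of the two sides at PBE0-D3(BJ)/def2-SVP//B3LYP-D3(BJ)/def2-SVP in the gas phase. From B3LYP-D3(BJ)/def2-SVP to PBE0-D3(BJ)/def2-SVP//B3LYP-D3(BJ)/def2-SVP the barrier, counted from the separated molecules, falls by 1.9 kcal/mol; both barriers are in electronic energy in the gas phase.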